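`C[N+:5]([B-:9](F)(F)[CH2:4][C:2](c1cccnc1)=[CH2:1])=[CH2:8]`

Can you take me through this boron adduct, bond by bond, from the reactant to the product?

Gladly. Begin with the ring of six atoms in which the bonds change: C1, C2, C4, B9, N5 and C8. Walk round it in the reactant. C1 is a methylene end, double-bonded to C2. C2 carries a pyridine ring and is joined by a single bond to C4. C4 is bonded to B9, which also bears two fluorine atoms and a formal negative charge. B9 is bonded to N5, which bears a methyl group and a formal positive charge. N5 is double-bonded to C8, the other methylene end. C1 and C8 are the two ends of this chain, and nothing joins them yet.

Here is the step as drawn: `C[N+:5]([B-:9](F)(F)[CH2:4][C:2](c1cccnc1)=[CH2:1])=[CH2:8]>>C[N:5]([B:9](F)F)[CH2:8][CH2:1][C:2](c1cccnc1)=[CH2:4]`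

As drawn, from left to right, this step is a transfer of the allyl group from boron to the imine carbon within the adduct of an allylborane with an imine, over a ring of six, giving an aminoborane.

Read the two sides against each other. C1-C8 forms and C4-B9 breaks. C2-C4 rises to a double bond, C1-C2 drops to a single bond, and N5-C8 drops to a single bond. In the product as drawn, N5 and B9 stay bonded, and no formal charges remain.

The drawing tells us which bonds are involved. For the path we turn to the calculation. Here is the setting, unless another is named: electronic energy, B3LYP-D3(BJ)/def2-SVP, the gas phase, with a barrier measured from the minimum at the reactant end of the path. In what comes, the bond orders are of Wiberg's kind, in the IAO basis.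

Watch C1 and C8, and the bond C4-B9. At 3% of the stretch of the path in which the bonds change, the electronic energy at B3LYP-D3(BJ)/def2-SVP in the gas phase is 1.0 kcal/mol above the minimum at the reactant end of the path, with C1-C8 at 2.62 Å (bond order 0.12), C4-B9 at 1.67 Å (0.81).

Where does the transition state lie? The transition state is reached at 37% of the stretch of the path in which the bonds change. How high is it? The calculation gives a 3.7 kcal/mol barrier above the minimum at the reactant end of the path, in electronic energy at B3LYP-D3(BJ)/def2-SVP in the gas phase. Beside that barrier stands a 6.9 kcal/mol barrier above the minimum at the reactant end of the path, in electronic energy at ωB97M-V/def2-TZVP//B3LYP-D3(BJ)/def2-SVP in the gas phase.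

How far have the forming and breaking bonds changed at that saddle point? At the transition state the two forming and breaking bonds stand, on average, at 31% of their change in bond order; under 40% counts as early and over 60% as late, so it is early; the per cent of the stretch measures something else, the place on the way. Which of them has come further? C1-C8 is further along than C4-B9 at the transition state. At that transition state the six ring atoms lie roughly as in the chair form of cyclohexane.

Do C1-C8 and C4-B9 change together or one after the other? Along the path C1-C8 changes before C4-B9. C1-C8 has made half of its change by 42% of the stretch of the path in which the bonds change, and C4-B9 has made half of its change by 60% of that stretch. The path has a single stage.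

Now look once more at C1-C8 and C4-B9. At 49% of the stretch of the path in which the bonds change, the electronic energy at B3LYP-D3(BJ)/def2-SVP in the gas phase is 1.8 kcal/mol above the minimum at the reactant end of the path, with C1-C8 at 1.91 Å (bond order 0.64), C4-B9 at 1.84 Å (0.55).

From the point at 49% of that stretch the energy has 25.0 kcal/mol yet to fall to the minimum at the product end of the path. The step has a reaction energy that comes to -23.2 kcal/mol between the minima at the two ends of the path, in electronic energy at B3LYP-D3(BJ)/def2-SVP in the gas phase.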